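In `CC(=O)[CH:1]=[N+:8]=[N-:7]` the diazo carbon C1 bears an acetyl group and is joined to N8, which carries the terminal nitrogen N7. In `CC/[CH:6]=[CH:3]/C` the alkene carbon C6 bears an ethyl group and C3 a methyl group, on opposite sides of the double bond. Two bonds are made, C1-C6 forms and N7-C3 forms, and the product `CC[C@@H:6]1[C@@H:1](C(C)=O)[N:8]=[N:7][C@H:3]1C` is a ring of five atoms.

How high would the climb be, judged from the structures alone? The forecaster reasoned that the acetyl group would draw electron density out of the dipole and make it a weaker nucleophile. It reasoned that an alkene with only alkyl groups would offer a moderate orbital interaction, and that the groups on both alkene carbons would hamper the approach. The barrier was expected to lie somewhat above that of a plain diazoalkane with a terminal alkene.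

What would the reaction release? The forecaster argued that trading pi bonding for two sigma bonds should pay well. It thought that part of the gain would be spent on the lost conjugation of the acetyl group with the dipole and on a ring substituted all round.

A convention comes before any value: energies are given in electronic energy at ωB97M-V/def2-TZVP//B3LYP-D3(BJ)/def2-SVP in the gas phase, unless something else is named, and a barrier is counted from the separated molecules. For the five-membered saddle point, with the acetyl carbonyl group s-trans to the C1-N8 double bond, the calculation gives a barrier in electronic energy above the separated molecules at ωB97M-V/def2-TZVP//B3LYP-D3(BJ)/def2-SVP in the gas phase that comes to 20.1 kcal/mol. The blind forecast of 26.0 kcal/mol for the barrier in electronic energy above the separated molecules at ωB97M-V/def2-TZVP//B3LYP-D3(BJ)/def2-SVP in the gas phase lies 5.9 kcal/mol over the calculated value. On the energy of the ring closure, the blind forecast of -28.0 kcal/mol for the reaction energy in electronic energy between the separate, relaxed molecules of the two sides at ωB97M-V/def2-TZVP//B3LYP-D3(BJ)/def2-SVP in the gas phase lies 5.9 kcal/mol over the calculated value.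

What does the kind of energy do to this value? With zero-point energy one obtains a barrier in electronic energy with zero-point energy above the separated molecules at ωB97M-V/def2-TZVP//B3LYP-D3(BJ)/def2-SVP in the gas phase that comes to 21.5 kcal/mol. As for enthalpy, going from electronic energy to enthalpy at B3LYP-D3(BJ)/def2-SVP in the gas phase moves the barrier, counted from the separated molecules, by 0.8 kcal/mol, which counts as about the same. Next comes a barrier in free energy (harmonic, 1 atm) above the separated molecules at ωB97M-V/def2-TZVP//B3LYP-D3(BJ)/def2-SVP in the gas phase that comes to 34.3 kcal/mol. Treating the low modes after Grimme leads to a barrier in free energy (low modes after Grimme, 1 atm) above the separated molecules at ωB97M-V/def2-TZVP//B3LYP-D3(BJ)/def2-SVP in the gas phase that comes to 34.9 kcal/mol.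

The standard state of a free energy for dissolved species is a concentration of one mole per litre in place of a pressure of one atmosphere. In that state the computed value is a barrier in free energy (low modes after Grimme, 1 M) above the separated molecules at ωB97M-V/def2-TZVP//B3LYP-D3(BJ)/def2-SVP in the gas phase that comes to 33.0 kcal/mol.

What do other levels make of the same geometries? Side by side, with the saddle point and the minima on both sides kept as optimised at B3LYP-D3(BJ)/def2-SVP, the barrier in electronic energy above the separated molecules in the gas phase comes to 16.0 kcal/mol at B3LYP-D3(BJ)/def2-SVP, 23.5 kcal/mol at B3LYP/6-31G(d), 14.5 kcal/mol at B3LYP-D3(BJ)/6-31G(d), 15.5 kcal/mol at PBE0-D3(BJ)/def2-SVP and 20.1 kcal/mol at ωB97M-V/def2-TZVP. Against the geometry's own level, going from B3LYP-D3(BJ)/def2-SVP to B3LYP/6-31G(d)//B3LYP-D3(BJ)/def2-SVP, in electronic energy in the gas phase, raises the barrier, counted from the separated molecules, by 7.5 kcal/mol. Likewise, going from B3LYP-D3(BJ)/def2-SVP to B3LYP-D3(BJ)/6-31G(d)//B3LYP-D3(BJ)/def2-SVP, in electronic energy in the gas phase, lowers the barrier, counted from the separated molecules, by 1.5 kcal/mol. Finally, going from B3LYP-D3(BJ)/def2-SVP to PBE0-D3(BJ)/def2-SVP//B3LYP-D3(BJ)/def2-SVP, in electronic energy in the gas phase, moves the barrier, counted from the separated molecules, by 0.5 kcal/mol, which counts as about the same.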